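Start with the drawing alone: `O=c1o[cH:5][cH:2][cH:8][c:4]1C(F)(F)F.[CH:3]#[CH:7]>>O=C1O[C@H:5]2[CH:2]=[CH:8][C@:4]1(C(F)(F)F)[CH:3]=[CH:7]2`. C4 carries the trifluoromethyl group and is bonded to the ring carbonyl carbon, while C5 is bonded to the ring oxygen. C4-C3 and C5-C7 form, and these two new bonds join the alkyne carbons across the ring of `O=c1o[cH:5][cH:2][cH:8][c:4]1C(F)(F)F`. In the hydrogen member, C3 carries a hydrogen. The methoxy member has `[CH:7]#[C:3]OC` as its partner. Its methoxy group stands on C3, a reacting atom and one end of the forming bond C4-C3.

What should that one group do? The forecaster reasoned that the ring carbonyl and the trifluoromethyl group would make the ring strongly electron-poor. It reasoned that such a ring would react best with an electron-rich partner. Acetylene should be a sluggish partner that donates poorly. The forecaster thought the methoxy group would push electron density through the triple bond onto C7. It reasoned that C5 would be the most electrophilic end of the ring, and that C7 would bond to it. The forecaster expected the lower barrier for the methoxy member. It guessed a size for the gap as well.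

How high are the two barriers? Unless something else is named, an energy here is an electronic energy at ωB97M-V/def2-TZVP on geometries from B3LYP-D3(BJ)/def2-SVP in the gas phase, and a barrier is counted from the separated molecules. The blind forecast that the methoxy member would have the lower barrier holds: the barrier in electronic energy above the separated molecules at ωB97M-V/def2-TZVP//B3LYP-D3(BJ)/def2-SVP in the gas phase for the methoxy member, 20.7 kcal/mol, is lower than that for the hydrogen member, 22.2 kcal/mol. As for the size of the gap, the blind forecast of 5.0 kcal/mol for the gap by which the methoxy member would lie below the other, both barriers taken in electronic energy above the separated molecules at ωB97M-V/def2-TZVP//B3LYP-D3(BJ)/def2-SVP in the gas phase, came out 3.5 kcal/mol too large. Stated as one difference between the members, the barrier in electronic energy above the separated molecules at ωB97M-V/def2-TZVP//B3LYP-D3(BJ)/def2-SVP in the gas phase of the methoxy member lies 1.5 kcal/mol below that of the hydrogen member.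

What has to be known next is what happens at each transition state. Bond orders are Wiberg bond orders in the IAO basis, at B3LYP-D3(BJ)/def2-SVP. The group stands on C3, and the bond to ask about next is C4-C3. The share of its change in bond order that C4-C3 has made at the transition state of the hydrogen member, 31%, is larger than that at the transition state of the methoxy member, 13%. What of C5-C7, at the other end of the alkyne? The share of its change in bond order that C5-C7 has made at the transition state of the methoxy member, 52%, is larger than that at the transition state of the hydrogen member, 38%. Within the methoxy member, at the transition state of the methoxy member, C5-C7 is further along than C4-C3.

Do the two bonds differ in their mean as well? The mean share of their change in bond order that the two forming bonds have made at the transition state of the hydrogen member, 34%, and that at the transition state of the methoxy member, 33%, are about the same. How evenly do they change? The synchronicity at the transition state of the methoxy member, 0.41, is smaller than that at the transition state of the hydrogen member, 0.90. Where on the path do the saddle points stand? The transition state is early in both members. And where does the step end? The reaction energy in electronic energy between the separate, relaxed molecules of the two sides at ωB97M-V/def2-TZVP//B3LYP-D3(BJ)/def2-SVP in the gas phase for the methoxy member, -48.6 kcal/mol, is lower than that for the hydrogen member, -40.6 kcal/mol.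

A sceptic also asks what the barriers look like on the method used for the geometries. The barrier in electronic energy above the separated molecules at B3LYP-D3(BJ)/def2-SVP in the gas phase for the hydrogen member, 17.9 kcal/mol, is higher than that for the methoxy member, 14.2 kcal/mol.

Does the barrier in this pair go along with the share of change that C5-C7 has made at the transition state?

In this pair the lower barrier in electronic energy above the separated molecules at ωB97M-V/def2-TZVP//B3LYP-D3(BJ)/def2-SVP in the gas phase goes with the larger share of its change in bond order that C5-C7 has made at the transition state.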